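A pyridine ring and a benzene ring are joined by a single bond. The pyridine ring also carries a methoxy group, a cyano group and a benzofuran unit attached through its furan ring, and the benzene ring carries methoxy groups of its own. The structure is `c1[c:3]([c:2]([cH:6]c(c1)OC)-[c:10]1[c:4](c(OC)nc([cH:7]1)-c1oc2ccccc2c1)[C:5]#N)[O:1]C`, and the moving part is the bond C2-C10.

The step is the passage of two joined aromatic rings through a common plane.

Around C2-C10, C4 bears a cyano group, C7 bears a hydrogen, C3 bears a methoxy group and C6 bears a hydrogen. Going through the plane brings C3 past C7 and C6 past C4.

Behind both geometries and energies stands the neural network potential OrbMol v2.

The forecaster, given only the drawing and the motion, noted that each ring offered one substituted and one bare position beside the moving bond. In the specified passage the substituted side of each ring faced the bare side of the other, with O1 pressing on H7 and H6 pressing on the cyano carbon C5, and the forecaster judged this the easier route, as the substituents themselves did not meet. Neither contact seemed severe, for the oxygen was small, its methyl group could turn away within the ring plane, and the cyano group was slim at C5. Still, both contacts came at once, each worse than a plain contact between hydrogens, although the bond could stretch and the rings could bend to relieve them. Conjugation between the electron-rich benzene ring and the electron-poor pyridine ring was thought to offset a little of the strain near planarity. The forecaster therefore placed the barrier well above that of unsubstituted biphenyl and far below that of a locked system. For the outset, it reasoned that steric relief balanced against residual conjugation left the rings strongly twisted.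

The calculation followed the passage from the outset to the finish. The angle between the two ring planes moves from about 50° through 0° at the top to about 50°. At the top the torsion angle C3-C2-C10-C4 comes to 180°. C2-C10 runs from 1.48 Å through 1.50 Å at the top to 1.48 Å. The angle C2-C10-C7 is 121° at all three points. Where C3 passes C7, the nearest approach is O1···H7 at 1.94 Å. On the edge where C6 faces C4, the closest contact at the top is H6···C5 at 2.06 Å.

The potential approximates ωB97M-V in def2-TZVPD.

The guess of 55° for the twist at the start was about 5° too wide.

The zero is the first minimum, in gas-phase electronic energy.

The passage carries an 8.4 kcal/mol barrier.

The barrier belongs to one starting conformer.

The end minus the start comes to 0.0 kcal/mol, and the two count as level. On the barrier the forecaster offered 7.5 kcal/mol, which is 0.9 kcal/mol too low.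

Only this passage was computed, not the one that brings C3 past C4.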